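Start with the ring of six reacting atoms at the saddle point of this step, an exo one with methyl as the reference group: `Cl[C:6]([CH:1]=[CH2:5])=[CH2:3].C[CH:9]=[S:2]>>C[C@@H:9]1[CH2:5][CH:1]=[C:6](Cl)[CH2:3][S:2]1`. As drawn, from left to right, this step is a hetero-Diels-Alder reaction of a diene with a thiocarbonyl compound. What does each molecule bring? The diene runs C3, C6, C1, C5, with a chlorine atom on C6 and methylene ends at C3 and C5. The thiocarbonyl compound has its double bond between C9 and S2, and C9 carries a methyl group and a hydrogen. Which bonds change? Two bonds form, C5-C9 and C3-S2. C1-C6 rises to a double bond. C5-C1 drops to a single bond, C6-C3 drops to a single bond and C9-S2 drops to a single bond. What is new in `C[C@@H:9]1[CH2:5][CH:1]=[C:6](Cl)[CH2:3][S:2]1`? You now have a ring with sulfur in it: S2 bears C3 and C9, and C9 is a stereocentre bearing the methyl group, a hydrogen, S2 and C5. The two barriers told here count from the separated molecules; in this class two molecules meet at the saddle point; all at B3LYP-D3(BJ)/def2-SVP, geometries and harmonic frequencies too, as ideal gases at 298.15 K and 1 atm each. To reach a free energy of activation the electronic barrier is corrected for zero-point energy, for thermal enthalpy and, through minus the temperature times its change, for entropy. A correction of +14.3 kcal/mol leads from this step's barrier of 6.1 kcal/mol in electronic energy to 20.4 kcal/mol in free energy. The entropy term alone comes to +13.4 kcal/mol: at the saddle point two molecules move as one unit, and free motion has turned into vibration. Four in five of 148 counted steps of the class show a correction from +13.8 kcal/mol to +15.8 kcal/mol, median +14.7 kcal/mol; this step's correction lies inside that range. Adding 14.7 kcal/mol to the electronic barrier of each of these steps gave the one in free energy to within 1.1 kcal/mol in at least four cases in five: the margin to keep. Applied here the rule yields 20.8 kcal/mol, the calculation 20.4 kcal/mol; that leaves 0.4 kcal/mol, which is inside the margin.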